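How high is the barrier for this step? Start with the drawing: `[Rh+2:4]<-1<-2<-3<-4(<-[n:5]5ncc(-c6cccc(Br)c6)cc5-c5[cH:6]cccc5)([O:2]C(=[O:1])C(C)(C)C)<-[cH-]5[cH]1[cH]4[cH]3[cH]52>>[Rh+2:4]<-1<-2<-3<-4<-5([c:6]6ccccc6-c6[n:5]1ncc(c6)-c1cc(Br)ccc1)(<-[cH]1[cH]5[cH]4[cH-]2[cH]31)<-[O:2]=C([OH:1])C(C)(C)C`. The step is a carbon-hydrogen cleavage at rhodium in which a bound carboxylate takes the hydrogen. Arrows mark atoms through which ligands lend electrons to the metal, and arrows from neighbouring carbons stand together for one side-on hold. The neural network potential OrbMol v2 provided both geometries and energies. In the starting complex Rh4 holds cyclopentadienyl and pivalate. The substrate is a six-membered ring with two adjacent nitrogens, and N5 is the one bonded to Rh4. The ring carbon next to N5 carries a phenyl ring, whose ortho carbon is C6 with H6 on it, and a bromophenyl group sits further round the diazine ring. At the start C6 is within reach of Rh4, a contact that is not drawn. O2 is the carboxylate oxygen bonded to Rh4, and O1 is its partner. As drawn, Rh4-C6 and H6-O1 form, and C6-H6 breaks. The whole bears one positive charge in all, and the counterion was left out.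

The forecaster was given the drawing, the type of step and a note on the start, and no number. It read Rh4 as a cationic, electron-poor centre under an unsubstituted cyclopentadienyl ring, a weaker donor than a permethylated one, and took it to hold the arene firmly and acidify H6. It judged the start well prepared, with N5 anchoring the aryl group and C6 already touching Rh4, and it looked for little reorganisation beyond turning the aryl ring and swinging O1 towards H6, hence a low barrier. It counted pivalate as a good internal base, whose free oxygen took H6 through a six-membered arrangement while Rh4 supported the carbanion character building at C6. Its saddle point was fairly balanced, with the metal-carbon bond nearly formed, the carbon-hydrogen bond well stretched and the transfer to O1 well advanced. For the end it weighed the strong metal-aryl bond and the five-membered metallacycle against the lost metal-carboxylate bond, noted that a gas-phase cation favours keeping its anionic ligand near, and settled on a modestly downhill step.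

Now the calculation. OrbMol v2 imitates ωB97M-V/def2-TZVPD, and a small network taught at this level on similar steps corrected the electronic energies. The electronic energies contain no zero-point energy, while a hydrogen moves in this step. Counting starts at the starting form, in gas-phase electronic energy. The answer is a barrier of 3.8 kcal/mol. The path started from one starting conformer. On the barrier the forecaster offered 6.0 kcal/mol, which is 2.2 kcal/mol too high. The barrier starts from the form with one free carboxylate arm, not from the chelate. Counted from the start, the final form is 18.1 kcal/mol lower. That leaves 21.9 kcal/mol for the reverse step. The forecast of -4.0 kcal/mol for the end minus the start ended up 14.1 kcal/mol too high.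

In the final form Rh4, N5, two carbons and C6 make a five-membered ring, and pivalic acid stays on the metal through O2. Rh4-C6 measures 2.21 Å at the transition state, against 2.50 Å before the step and 2.02 Å after the step. On Rh4-C6 in the transition state the forecaster offered 2.20 Å, which is 0.01 Å too short. C6-H6 moves from 1.09 Å before the step to 1.27 Å at the saddle point. The guess for C6-H6 in the transition structure, 1.33 Å, turned out 0.06 Å too long. At the transition state H6-O1 is 1.42 Å, after the step 0.98 Å. At the transition state the angle C6-H6-O1 comes to 162°. Before the step Rh4-O2 is 2.02 Å, at the saddle point 2.05 Å, after the step 2.13 Å. The angle N5-Rh4-C6 is 77° at the saddle point and 79° after the step. The angle O2-Rh4-C6 is 102° at the transition state. The other steps of the cycle were left out.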